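`COC(=O)[C:7](=[CH2:1])[CH2:9][CH2:4][C:2](C(=O)OC)=[CH2:3]`

An ester group sits on C7 and another on C2, the two carbons that flank the reacting chain in the step `COC(=O)[C:7](=[CH2:1])[CH2:9][CH2:4][C:2](C(=O)OC)=[CH2:3]>>COC(=O)[C:7]([CH2:1][CH2:3][C:2](C(=O)OC)=[CH2:4])=[CH2:9]`. C7 is double-bonded to the methylene end C1 and single-bonded to the chain carbon C9. C2 is double-bonded to the methylene end C3 and single-bonded to the chain carbon C4. C9 and C4 are bonded to each other, and these two methylene groups link the halves of the molecule.

Which bonds have to change? Reading across the arrow, C1-C3 forms and C9-C4 breaks. C7-C9 rises to a double bond, and C4-C2 rises to a double bond. C1-C7 drops to a single bond, and C2-C3 drops to a single bond. Each ester group stays on its carbon. As drawn, from left to right, this step is a Cope rearrangement. The molecules on the two sides of this step are the same, though atoms have changed places: the step is degenerate.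

What shape does the saddle point between the two sides take? The reacting atoms C1, C7, C9, C4, C2 and C3 form a ring of six atoms, and that ring is a boat.

How high is this saddle point? To put a figure on it, unless the sentence names something else, read every energy as electronic energy at ωB97M-V/def2-TZVP on geometries from B3LYP-D3(BJ)/def2-SVP in the gas phase and every barrier as measured from the reactant at its lowest located minimum. The calculation gives a barrier of 42.2 kcal/mol at ωB97M-V/def2-TZVP//B3LYP-D3(BJ)/def2-SVP in the gas phase, in electronic energy, above the reactant at its lowest located minimum.

From where else can the count begin? The path has a minimum of its own at the reactant end. The climb from that starting point comes out as a barrier of 41.6 kcal/mol at ωB97M-V/def2-TZVP//B3LYP-D3(BJ)/def2-SVP in the gas phase, in electronic energy, above the minimum at the reactant end of the path.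

What happens when the level changes and the structures stay? Level after level on the same structures (the saddle point and the minima on both sides, from B3LYP-D3(BJ)/def2-SVP), the barrier in electronic energy above the reactant at its lowest located minimum in the gas phase reads 35.6 kcal/mol at B3LYP-D3(BJ)/def2-SVP, 40.4 kcal/mol at M06-2X/6-31G(d), 42.7 kcal/mol at ωB97X-D/6-311+G(d,p), 42.9 kcal/mol at ωB97X-D/def2-SVP and 42.2 kcal/mol at ωB97M-V/def2-TZVP.

Each of the other levels can also be set against the one that supplied the geometries. For the first of these pairs, in electronic energy in the gas phase, the change from B3LYP-D3(BJ)/def2-SVP to M06-2X/6-31G(d)//B3LYP-D3(BJ)/def2-SVP raises the barrier, counted from the reactant at its lowest located minimum, by 4.8 kcal/mol. For the second, in electronic energy in the gas phase, the change from B3LYP-D3(BJ)/def2-SVP to ωB97X-D/6-311+G(d,p)//B3LYP-D3(BJ)/def2-SVP raises the barrier, counted from the reactant at its lowest located minimum, by 7.1 kcal/mol. For the third, in electronic energy in the gas phase, the change from B3LYP-D3(BJ)/def2-SVP to ωB97X-D/def2-SVP//B3LYP-D3(BJ)/def2-SVP raises the barrier, counted from the reactant at its lowest located minimum, by 7.3 kcal/mol.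

Where does the step lead? The step ends with a 0.0 kcal/mol reaction energy at B3LYP-D3(BJ)/def2-SVP in the gas phase, in electronic energy, between the minima at the two ends of the path. The same step has a 0.0 kcal/mol reaction energy at ωB97M-V/def2-TZVP//B3LYP-D3(BJ)/def2-SVP in the gas phase, in electronic energy, between the minima at the two ends of the path.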